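The bonds to be made and broken are read from the labels of `C[SiH:9](C)[O:5]/[CH:1]=[CH:2]\[C:3](C1CCC1)=[O:8]>>C[SiH:9](C)[O:8]/[C:3](C1CCC1)=[CH:2]\[CH:1]=[O:5]`: O8-Si9 forms and O5-Si9 breaks. As drawn, from left to right, this step is a 1,5-shift of a silyl group between the two oxygens of a silyl enol ether of a 1,3-dicarbonyl compound.

In the reactant, `C[SiH:9](C)[O:5]/[CH:1]=[CH:2]\[C:3](=[O:8])C1CCC1`, Si9 is bonded to O5 and carries two methyl groups and one hydrogen. O5 is bonded to C1, a carbon bearing one hydrogen, and C1 is joined by a double bond to C2, which also bears one hydrogen. The drawn configuration of that double bond places O5 and C3 on the same side. C2 is joined by a single bond to C3, and C3 is the carbon of a ketone: it holds O8 by a double bond and carries a cyclobutyl group as its remaining substituent. The two oxygens therefore differ as drawn: O5 has bonds to C1 and Si9, while O8 is bonded to C3 alone.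

Four further bonds change order as drawn. C3-C2 rises to a double bond, C1-O5 rises to a double bond, O8-C3 drops to a single bond and C2-C1 drops to a single bond. Si9 exchanges its oxygen partner and keeps its two methyl groups and its hydrogen. The hydrogens on C1 and C2 stay in place, and the drawn structures show no carbon-carbon bond forming or breaking.

In the product, `C[SiH:9](C)[O:8]/[C:3](=[CH:2]\[CH:1]=[O:5])C1CCC1`, O8 bears Si9 and C3, O5 is the oxygen of an aldehyde at C1, and C3, still carrying the cyclobutyl group, holds C2 by the new double bond, with O8 and C1 drawn on the same side of it.

The geometries come from B3LYP-D3(BJ)/def2-SVP; the barriers, electronic energies in the gas phase, count from the reactant at its lowest located minimum. 9.1 kcal/mol at M06-2X/def2-TZVP, 7.6 kcal/mol at ωB97M-V/def2-TZVP: this step's barrier moves by -1.5 kcal/mol between the two. Of its class 49 steps are computed alike: for them that move has a median of -1.4 kcal/mol, and eight of ten lie between -1.9 kcal/mol and -0.8 kcal/mol: this step lies inside that span. The barrier at M06-2X/def2-TZVP with the class's median added came within 0.6 kcal/mol of the barrier at ωB97M-V/def2-TZVP in eight of ten or more of these steps: allow for as much on a next step of the class. For this step the sum is 7.7 kcal/mol and the barrier at ωB97M-V/def2-TZVP 7.6 kcal/mol: 0.1 kcal/mol apart, within the allowance.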